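Question: how high is the barrier of the step `[O:7]=[CH:4][NH2:2].C1C[CH2:8][CH2:1][NH:10]1>>C(C[CH2:8][CH:4]([OH:7])[NH2:2])[N:10]=[CH2:1]`, and what does it come to at each of the levels applied to it?

Begin with the drawn structures. In `[NH2:2][CH:4]=[O:7]` the carbon C4 carries one hydrogen, the amino nitrogen N2 and a double bond to the oxygen O7. In `[CH2:8]1CC[NH:10][CH2:1]1` the nitrogen N10 is a member of a five-membered ring and bears the hydrogen H10. Its ring neighbour is the methylene carbon C1, and C1 is in turn joined to the methylene carbon C8. The product `[CH2:1]=[N:10]CC[CH2:8][CH:4]([NH2:2])[OH:7]` is an open chain. At one end C4 holds a hydroxyl group, the amino group and the chain carbon C8. At the other end C1 is a terminal methylene group doubly bonded to N10.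

Reading reactants against product gives the bonds that must change. C4-C8 forms and O7-H10 forms. C8-C1 breaks and N10-H10 breaks. C1-N10 rises to a double bond, and C4-O7 drops to a single bond. The ring of the amine therefore opens while its carbon C8 is handed to the amide carbon and its hydrogen H10 to the amide oxygen. At the saddle point six of the seven named atoms form a ring, and one bond that changes only in its computed order, C4-N2, lies outside that ring.

Four bonds are made or broken within one step between two closed-shell molecules. How high is the saddle point above the two molecules taken apart? What does each of the other levels give for the same climb? What is the share of the dispersion term?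

The convention comes before any energy: the level is B3LYP-D3(BJ)/def2-SVP in the gas phase and the energies are given in electronic energy, unless something else is named; a barrier is counted from the separated molecules. The optimised saddle point stands at a 68.2 kcal/mol barrier in electronic energy above the separated molecules at B3LYP-D3(BJ)/def2-SVP in the gas phase. On the dispersion term, at B3LYP-D3(BJ)/def2-SVP, in electronic energy, the D3(BJ) dispersion term lowers the barrier, counted from the separated molecules, by 7.3 kcal/mol. Single points then cover all the levels, and with the saddle point and the minima on both sides kept as optimised at B3LYP-D3(BJ)/def2-SVP, the barrier in electronic energy above the separated molecules in the gas phase comes to 68.2 kcal/mol at B3LYP-D3(BJ)/def2-SVP, 75.5 kcal/mol at B3LYP/def2-SVP, 75.7 kcal/mol at M06-2X/def2-TZVP and 77.3 kcal/mol at ωB97M-V/def2-TZVP. For the next functional and basis set by name, in electronic energy in the gas phase, the change from B3LYP-D3(BJ)/def2-SVP to M06-2X/def2-TZVP//B3LYP-D3(BJ)/def2-SVP raises the barrier, counted from the separated molecules, by 7.5 kcal/mol. For the remaining level, in electronic energy in the gas phase, the change from B3LYP-D3(BJ)/def2-SVP to ωB97M-V/def2-TZVP//B3LYP-D3(BJ)/def2-SVP raises the barrier, counted from the separated molecules, by 9.1 kcal/mol.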